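`CC(C)(OC(F)(F)F)[C:6]#[CH:3].Cl[B:5](Cl)[Cl:1]>>CC(C)(OC(F)(F)F)/[C:6](=[CH:3]/[Cl:1])[B:5](Cl)Cl`

`CCCC(C)(C)[C:6]#[CH:3].Cl[B:5](Cl)[Cl:1]>>CCCC(C)(C)/[C:6](=[CH:3]/[Cl:1])[B:5](Cl)Cl`

Taken from left to right as drawn, the one reaction is a haloboration of an alkyne, boron and the halogen adding to one side over four centres and so is the other.

In the trifluoromethoxy member and the propyl member alike, the left-hand side holds boron trichloride and a terminal alkyne, and the reacting atoms are the same four: the alkyne carbons C6 and C3, the boron B5 and the chlorine Cl1. C3 carries the alkyne hydrogen, and C6 is bonded to a quaternary carbon that bears two methyl groups. The right-hand side of each reaction is a single molecule, an alkene with a dichloroboryl group on C6 and with a chlorine and the hydrogen on C3. Two bonds are new there, C6-B5 and C3-Cl1, and one is gone, B5-Cl1. C6-C3, drawn as a triple bond on the left-hand side, is drawn as a double bond on the right-hand side. The one group that is changed stands on the quaternary carbon: the trifluoromethoxy member has a trifluoromethoxy group there, bonded through its oxygen, and the propyl member has a propyl group, bonded through its methylene end. On both sides of each reaction, this group is one atom removed from C6 and two atoms removed from C3.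

Lower means more negative or less positive, and a lower member is named only where the two differ by more than 1.0 kcal/mol; right-hand side less left-hand side, taken between the separate, relaxed molecules of the two sides: that is either member's reaction energy; the structures of reactants and products were optimised once, in the gas phase, and both media use them; neither the kind of energy nor the level changes: each number is an electronic reaction energy at B3LYP-D3(BJ)/def2-SVP.

The trifluoromethoxy member has a reaction energy of -21.6 kcal/mol in the gas phase, the propyl member one of -19.2 kcal/mol; the difference comes to 2.4 kcal/mol, and the lower value belongs to the trifluoromethoxy member.

In a conductor-like polarizable continuum model of toluene, -20.8 kcal/mol is computed as the reaction energy of the trifluoromethoxy member, -18.6 kcal/mol as that of the propyl member: a difference of 2.2 kcal/mol, and the trifluoromethoxy member lies lower.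

On paper, the propyl member's reaction forwards and the trifluoromethoxy member's backwards add up to an exchange, whose energy is the propyl member's reaction energy less the trifluoromethoxy member's.

Putting the conductor-like model of toluene in place of the gas phase shifts the trifluoromethoxy member's reaction energy by +0.8 kcal/mol and the propyl member's by +0.6 kcal/mol; with its sign, the difference is +2.4 kcal/mol before and +2.2 kcal/mol after the change, 0.2 kcal/mol apart.

Within the class (33 counted pairs from 38 reactions), by size, reaction energies shift by 0.7 kcal/mol in the median and differences change by 0.2 kcal/mol; eight in ten differences change by no more than 0.4 kcal/mol; ranking is possible in the gas phase for 23 pairs: in the conductor-like model of toluene the ranking comes out the same in 23, opposite in none, too close to call in none; this pair is part of that count.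

Given a further pair from this class, estimate the difference in the conductor-like model of toluene by the one in the gas phase; eight times out of ten the two lie within 0.4 kcal/mol; of the 23 ranked pairs the ranking survives in 23; one reaction energy alone shifts by 0.7 kcal/mol in the median, at least double the 0.2 kcal/mol of a difference; what is measured is the change of medium, not the error of the continuum model.

For this pair the rule is off by 0.2 kcal/mol, a miss within the 0.4 kcal/mol that covers eight pairs in ten; and the trifluoromethoxy member keeps the lower reaction energy from the gas phase to the conductor-like model of toluene.

How often such an estimate holds was counted on some computed cases of the class; for further cases it may hold less often.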